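What could the forecaster see, and what was hidden from it? It had the two drawn structures, the list of bonds that change, and the question. It had no energy, no distance and no geometry of the saddle point.

The reactant is `C[C:8](N)([CH:1]=O)[C:7](N)=[C:6]=[CH2:3]` and the product is `C/[C:8](N)=[C:7](\N)[C:6]([CH:1]=O)=[CH2:3]`. C8 carries a methyl group, an amino group and the formyl carbon C1. C7 carries the second amino group and sits between C8 and C6. C6 is the middle carbon of the allene, and C3 is its methylene end. In the step C8-C1 breaks and C6-C1 forms. The formyl group thus moves from one end of a three-carbon chain to the other, and C1, C8, C7 and C6 make a ring of four atoms at the transition state. In the drawing, C7-C8 rises to a double bond and C7-C6 drops to a single bond.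

How high would the climb be? The forecaster reasoned that the amino group on C8 would take up positive character as the breaking bond lengthened. It reasoned that this should make the loosening of that bond cheaper. The amino group on C7 was expected to push density toward C6, which should make C6 a better partner for the carbonyl carbon. Against that, the forecaster thought that a carbon bridging two termini at once would be geometrically awkward. It concluded that the barrier should stay well clear of an easy one, yet below what an unassisted shift would ask.

Where would the saddle point lie, and how long would the two partial bonds be? The forecaster expected a strongly exothermic step, with an allene given up and a conjugated diene gained. It expected both partial bonds to be long and alike, and it guessed that the forming bond would be the longer one. Its committed guess was a transition state that should be central.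

What has to be known before any of this can be checked is the geometry. The calculation places the saddle point at lengths of 1.85 Å for C6-C1 and 1.80 Å for C8-C1 at the transition state. For reference, the calculation has C8-C1 at 1.54 Å at the reactant end of the path, and C6-C1 at 1.49 Å at the product end of the path. The saddle point carries a single imaginary frequency of 624i cm-1, and in that motion C6-C1 makes up 56% of the stretching of the two forming and breaking bonds in the imaginary mode.

Distances alone do not say how much bonding is left. A convention is needed here: by bond order is meant the Wiberg bond order in the IAO basis, by charge the IAO charge. With it the calculation finds C6-C1 with a bond order of 0.55 at the transition state and C8-C1 with a bond order of 0.58. As a summary of the pair, on average the two forming and breaking bonds stand at 44% of their change in bond order. On the course of the change, along the path the bonds change in one stage.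

Did charge build up on the carbon that gives up the formyl group? The calculation puts 0.10 e on C8 at the reactant end of the path and 0.08 e on C8 at the transition state.

Now the energies, which need their own convention: what follows is electronic energy at B3LYP-D3(BJ)/def2-SVP in the gas phase wherever nothing else is named, with each barrier counted from the minimum at the reactant end of the path. Across the methods applied, the same saddle point gives a barrier in electronic energy above the minimum at the reactant end of the path in the gas phase of 39.6 kcal/mol at M06-2X/def2-TZVP, 39.7 kcal/mol at ωB97M-V/def2-TZVP and 38.2 kcal/mol at B3LYP-D3(BJ)/def2-SVP. The step ends with a reaction energy of -22.6 kcal/mol in electronic energy between the minima at the two ends of the path at B3LYP-D3(BJ)/def2-SVP in the gas phase.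

That leaves the guesses, one at a time. On the height of the climb, the blind forecast of 32.0 kcal/mol for the barrier in electronic energy above the minimum at the reactant end of the path at B3LYP-D3(BJ)/def2-SVP in the gas phase came out 6.2 kcal/mol too low. On the new bond, the blind forecast of 2.20 Å for C6-C1 at the transition state came out 0.35 Å too long. On the bond being given up, the forecast of 2.05 Å for C8-C1 came out 0.25 Å too long. On the place of the saddle point, the blind forecast that the transition state would be central holds: the saddle point is central.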